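A student asks: when `C#[N+][NH-]` meets `C/C=C\C1CCC1`, which end of the small molecule can bond to which alkene carbon, and what barrier does each pairing have?

That is a good question to take slowly, and the drawings come first. With its labels the small molecule is `[CH:5]#[N+:7][NH-:4]`. C5 at one end carries a hydrogen, N7 in the middle carries a formal positive charge, and N4 at the other end carries a hydrogen and a formal negative charge. With its labels the alkene is `C/[CH:2]=[CH:1]\C1CCC1`. C2 bears a methyl group, C1 bears a cyclobutyl group, and each of these two carbons also carries one hydrogen. The two groups stand cis across the double bond.

The alkene offers two different carbons to two different ends, and a ring can close in two ways. Path 1 is drawn as `[CH:5]#[N+:7][NH-:4].C/[CH:2]=[CH:1]\C1CCC1>>C[C@H:2]1[CH:5]=[N:7][NH:4][C@H:1]1C1CCC1`. There C5-C2 forms and N4-C1 forms, C2-C1 drops to a single bond, and C5-N7 drops from a triple to a double bond. Path 2 is drawn as `[CH:5]#[N+:7][NH-:4].C/[CH:2]=[CH:1]\C1CCC1>>C[C@H:2]1[NH:4][N:7]=[CH:5][C@H:1]1C1CCC1`. There C5-C1 forms and N4-C2 forms, C1-C2 drops to a single bond, and C5-N7 drops from a triple to a double bond. Each product holds a ring of five atoms: C5, N7, N4, C1 and C2.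

Which pairing should come to the lower barrier? The forecaster reasoned that a cyclobutyl group would stand in the way of an incoming atom more than a methyl group would, and that the carbon end of the small molecule would suffer from this more than the nitrogen end. The forecaster argued that C5 should go to the methyl carbon and N4 to the cyclobutyl carbon. It thought that C5 would act as the nucleophilic end and that partial positive character would gather on the other alkene carbon. It reasoned that a cyclobutyl group would carry such character better than a methyl group. The forecaster judged that this character would sit on C1 on path 1. The forecaster expected that path 1 would have the lower barrier.

What follows is electronic energy at ωB97M-V/def2-TZVP on geometries from B3LYP-D3(BJ)/def2-SVP in the gas phase, with each barrier counted from the separated molecules, wherever nothing else is named. The blind forecast that path 1 would have the lower barrier does not hold: the barrier in electronic energy above the separated molecules at ωB97M-V/def2-TZVP//B3LYP-D3(BJ)/def2-SVP in the gas phase on path 2, 8.7 kcal/mol, and that on path 1, 8.8 kcal/mol, are about the same.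

Now let us walk along each path to its transition state. The bond orders are of Wiberg's kind, in the IAO basis, at B3LYP-D3(BJ)/def2-SVP. On both paths the reacting atoms form a ring of five atoms at the transition state. Start with the pairing of C5 and C2: C5-C2 has covered 27% of the way to its product bond order at the transition state of path 1, and N4-C1 has covered 20% of the way to its product bond order. Then take the pairing of C5 and C1: C5-C1 has covered 26% of the way to its product bond order at the transition state of path 2, and N4-C2 has covered 21% of the way to its product bond order.

Where on the way from reactants to product do these saddle points stand? The transition state is early in both paths. Set side by side, the two paths are about the same in the mean share of their change in bond order that the two forming bonds have made and the synchronicity, all at the transition state.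

Now back to the second half of the student's question, the heights of the two barriers. The barrier in electronic energy above the separated molecules at ωB97M-V/def2-TZVP//B3LYP-D3(BJ)/def2-SVP in the gas phase of path 1 and that of path 2 lie 0.1 kcal/mol apart, which counts as about the same. Path 2 and path 1 lie too close to name a winner.

The two ring products are the next thing to compare. For them, the reaction energy in electronic energy between the separate, relaxed molecules of the two sides at ωB97M-V/def2-TZVP//B3LYP-D3(BJ)/def2-SVP in the gas phase on path 2, -68.3 kcal/mol, and that on path 1, -68.0 kcal/mol, are about the same.

One more pair of barrier values remains for the student to read beside the first pair: the barrier in electronic energy above the separated molecules at B3LYP-D3(BJ)/def2-SVP in the gas phase on path 2, 5.4 kcal/mol, and that on path 1, 5.2 kcal/mol, are about the same.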